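We start where the forecaster started: with two structures on the board, the bonds that change, the level, the medium and a question. What it could not see was any number from the calculation. The drawing on the board: `COC(=O)[N-:3]/[N+:5](C)=[N:4]/C.CC(=O)O[CH:2]=[CH2:1]>>COC(=O)[N:3]1[N:5](C)[N:4](C)[C@H:2](OC(C)=O)[CH2:1]1`.

As drawn, from left to right, this step is a 1,3-dipolar cycloaddition of an azimine to an alkene.

Partner A is `C/[N:4]=[N+:5](\C)[N-:3]C(=O)OC`, which bears N3, N4 and N5, and partner B is `[CH2:1]=[CH:2]OC(C)=O`, which bears C1 and C2. Let us read the structures slowly. In partner A, N3 carries the formal negative charge and the ester group. N5 stands in the middle, with a methyl group and the formal positive charge, and N4 carries the other methyl group. In partner B, C2 bears the acetoxy group and C1 is the methylene end. Two bonds form, N4-C2 and N3-C1. N5 takes part in neither of them. N4-N5 drops to a single bond, and C2-C1 drops to a single bond. The product holds a five-membered ring of three nitrogens and two carbons.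

Now the forecaster's line of thought. The forecaster assumed that partner A would be a nitrogen-rich, high-lying dipole. The forecaster reasoned that the ester group would draw density away from N3. It expected the dipole to pair with the occupied orbital of the alkene. C1 should then be the nucleophilic end of partner B, and the oxygen on C2 should ease the partial positive charge gathering there. N4-C2 should therefore stand noticeably longer than N3-C1 at the transition state. The forecaster judged azimines to be reactive dipoles and partner B to be a moderately activated alkene; it inferred its barrier from that. The forecaster concluded from those lengths that the transition state would be central.

We turn to the calculation. The path runs in one stage, and the saddle point carries a single imaginary frequency of 396i cm-1. Of the stretching of the two forming bonds in the imaginary mode, N4-C2 makes up 47%, and of the stretching of the two forming bonds in the imaginary mode, N3-C1 makes up 53%.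

Before any energy goes on the board, we fix the convention: barriers are counted from the separated molecules; unless something else is named they are given in electronic energy with zero-point energy, in the gas phase, at ωB97M-V/def2-TZVP//B3LYP-D3(BJ)/def2-SVP. The path computed for this step runs through the endo saddle point. Split the climb into its parts and the 9.3 kcal/mol of electronic energy to distort partner A, the 13.5 kcal/mol of electronic energy to distort partner B and the electronic interaction energy of -16.9 kcal/mol between them add up to the barrier of 5.9 kcal/mol in electronic energy above the separated molecules at B3LYP-D3(BJ)/def2-SVP in the gas phase. Which partner pays the bigger share? The electronic distortion energy of partner B at B3LYP-D3(BJ)/def2-SVP in the gas phase, 13.5 kcal/mol, is larger than that of partner A, 9.3 kcal/mol. Across the whole step we have a -45.0 kcal/mol reaction energy in electronic energy with zero-point energy between the separate, relaxed molecules of the two sides at ωB97M-V/def2-TZVP//B3LYP-D3(BJ)/def2-SVP in the gas phase. We write the barrier itself as a barrier of 17.2 kcal/mol in electronic energy with zero-point energy above the separated molecules at ωB97M-V/def2-TZVP//B3LYP-D3(BJ)/def2-SVP in the gas phase. The blind forecast of 16.0 kcal/mol for the barrier in electronic energy with zero-point energy above the separated molecules at ωB97M-V/def2-TZVP//B3LYP-D3(BJ)/def2-SVP in the gas phase came out 1.2 kcal/mol too low, which counts as a hit.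

Next comes the geometry, one new bond at a time. The optimised structure has N4-C2 at 2.18 Å at the transition state. The forecast of 2.35 Å for N4-C2 came out 0.17 Å too long. For the other forming bond we read N3-C1 at 2.00 Å. The forecast of 2.15 Å for N3-C1 came out 0.15 Å too long, which counts as a hit. For scale, the finished ring has N4-C2 at 1.41 Å at the product end of the path and N3-C1 at 1.47 Å.

How far have the bonds come at the saddle point? We need bond orders for that, and charges are IAO charges and bond orders are Wiberg bond orders in the IAO basis, at B3LYP-D3(BJ)/def2-SVP. The two forming bonds show N4-C2 with a bond order of 0.36 at the transition state and N3-C1 with a bond order of 0.43. In the old framework we find N4-N5 with a bond order of 1.32 and C2-C1 with a bond order of 1.42. N4-C2 stands at 33% of its change in bond order, and N3-C1 stands at 45% of its change in bond order. The two forming bonds have made 39% of their change in bond order on average, and the calculation puts beside this a synchronicity of 0.86 at the transition state. The blind forecast that the transition state would be central does not hold: this is an early transition state.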